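On the board we have the reactant side: a three-carbon chain with a methyl end, a middle carbon that carries a hydroxyl group, and a methylene carbon bound to the oxygen of an aminooxy group. The whole change reads `C[C@@H:1]([OH:5])[CH2:2][O:4]N>>C[C@H:1]([O:4]N)[CH2:2][OH:5]`. The two oxygen groups trade carbons: C1-O4 forms, C2-O5 forms, C1-O5 breaks, C2-O4 breaks, and the reacting atoms make a ring of four at the transition state.

In e, and in the order reactant end of the path, transition state, product end, the labelled atoms bear these IAO charges, at B3LYP-D3(BJ)/def2-SVP: C1 0.10, 0.14, 0.11; O5 -0.54, -0.62, -0.53; C2 -0.03, -0.01, -0.04; O4 -0.33, -0.48, -0.34.

We look at O4, the oxygen that sits between the methylene carbon and the amino nitrogen in the reactant and ends up on the middle carbon of the chain: O4 is more negative at the transition state than at either end of the path: by 0.15 e than at the reactant end, by 0.14 e than at the product end. Taken together, the labelled atoms bear more charge, whatever its sign, at the transition state than at either end of the path.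

Bond by bond, the Wiberg order (IAO basis, at B3LYP-D3(BJ)/def2-SVP) at the reactant end of the path, the transition state, the product end: C1-O4 0.03, 0.31, 0.94; C2-O5 0.04, 0.45, 0.98; C1-O5 0.96, 0.40, 0.03; C2-O4 0.96, 0.35, 0.03.

C2-O4 is the link from the methylene carbon to the aminooxy oxygen, and C1-O4 is the link of that same oxygen to the carbon bearing the methyl group; in the calculation, at the transition state C2-O4, which breaks, has gone through 65% of its change in bond order, the most among the bonds that form or break, and C1-O4, which forms, through 31%, the least. The methylene carbon C2 is the atom at which the hydroxyl oxygen arrives and which the aminooxy oxygen leaves. In the mode that belongs to the single imaginary frequency of 842i cm-1 at the transition state, C2-O5 and C2-O4 have the largest shares of the stretching of the four forming and breaking bonds: 30% and 28%.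

Reactant end of the path, transition state, product end: in that order, the sum of the Wiberg orders of the changing bonds that end at one atom: O4 (C1-O4 and C2-O4): 0.99, 0.66, 0.97, the transition state's the lowest of the three. Of every 100 labelled atoms, in the steps computed for this set as this one was, that have two or more changing bonds and are more negative at the transition state than at either end of the path, the sum of these bonds' orders is lowest at the transition state, by 0.10 or more against both ends, in 95, neither lowest nor highest by that much in 5, and highest in 0; O4 is one of the 95 with the lowest sum at the transition state.

For this swap of the hydroxyl and aminooxy groups across the bond between the two neighbouring carbons, the calculation gives a barrier of 85.6 kcal/mol in electronic energy above the minimum at the reactant end of the path at ωB97M-V/def2-TZVP//B3LYP-D3(BJ)/def2-SVP in the gas phase.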